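In `C[N+:6]([CH-:8][C:1](C1CCCC1)=[CH2:2])=[CH2:4]>>C[N:6]1[CH:8]=[C:1](C2CCCC2)[CH2:2][CH2:4]1`, a methyl group sits on the nitrogen N6 and a cyclopentyl group on C1, C8 carries one hydrogen, and C2 and C4 are both unsubstituted methylene ends. The step drawn here, read from left to right, is a 1,5-electrocyclisation of a C-vinyl azomethine ylide. The reactant is an open chain that carries its cyclopentane ring only as a substituent. It bears a formal positive charge on N6 and a formal negative charge on the neighbouring C8. N6 is double-bonded to the methylene carbon C4, and at the far end of the chain C1 is double-bonded to the methylene carbon C2. The product is neutral as drawn and holds, beside the cyclopentane ring, a new five-membered ring of one nitrogen and four carbon atoms. The new bond is C4-C2, which forms between the two methylene ends. Each of these two carbons carries only hydrogen beyond the bonds of the chain. N6-C4 drops to a single bond, and C1-C2 drops to a single bond. C8-C1 rises to a double bond, the one double bond of the new ring, and the cyclopentyl group stands at its C1 end. In the drawing, no pair of bonded atoms comes apart; what is gone on the product side is the two formal charges and the two double bonds of the reactant. Throughout this class one molecule becomes another; everything here is at B3LYP-D3(BJ)/def2-SVP in the gas phase, the geometries and harmonic frequencies too; each reaction energy is the difference between the reactant and the product, each at its lowest located minimum: what the product side has, less what the reactant side has; each species counts as an ideal gas at 1 atm, 298.15 K. For this step the calculation gives a reaction energy of -40.3 kcal/mol in electronic energy and of -37.3 kcal/mol in free energy: its correction is +3.0 kcal/mol. By itself the entropy term is +1.8 kcal/mol: no molecule is gained or lost, so little free motion is traded for vibration or back; the remaining +1.2 kcal/mol of the correction comes from zero-point energy and thermal enthalpy. For the 14,077 computed steps of whatever class in which one molecule becomes another, the largest with 26 non-hydrogen atoms, the corrections have their median at 0.0 kcal/mol; -1.7 kcal/mol to +2.8 kcal/mol holds four in five; where no class is known, nothing is added to the electronic reaction energy; keep a margin of 2.8 kcal/mol. In this one class 124 steps are counted: median correction +2.7 kcal/mol, four fifths of them between +2.1 kcal/mol and +3.2 kcal/mol; this step lies inside that range. The reaction energy in free energy of a further step of this class is estimated by its electronic reaction energy plus 2.7 kcal/mol, the margin being 0.6 kcal/mol, as far as that range reaches from the median; the two margins come from how far the corrections scatter; the error of the level itself is in neither. Here the rule by the count of molecules leaves -40.3 kcal/mol as it stands, and the calculation gives -37.3 kcal/mol: a gap of 3.0 kcal/mol, outside that rule's margin of 2.8 kcal/mol. The class's rule, worked likewise: -40.3 kcal/mol plus 2.7 kcal/mol gives -37.6 kcal/mol, 0.3 kcal/mol from the computed -37.3 kcal/mol, inside the class's margin of 0.6 kcal/mol; the nearer estimate is the class's.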